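Reading the drawings first. `CSc1ccc([N:4]=[N+:6]=[N-:8])cc1` carries the aryl ring on N4, with N6 in the middle of the azide and N8 bare at the open end; the ring also holds a methylthio group para to N4. `CO[C:5]#[CH:2]` has a carbon-carbon triple bond with the methoxy group on C5 and a hydrogen on C2. That gives each partner two different ends: N4 is substituted and N8 is terminal, C5 is substituted and C2 is not.

There are two ways of lining them up, and both close a ring of five atoms, three nitrogens and two carbons. In the substituted carbon at terminal nitrogen path, `CSc1ccc([N:4]=[N+:6]=[N-:8])cc1.CO[C:5]#[CH:2]>>CO[c:5]1[n:8][n:6][n:4](-c2ccc(SC)cc2)[cH:2]1`, the new bonds are N4-C2 and N8-C5, and the methoxy carbon ends up next to N8. In the substituted carbon at substituted nitrogen path, `CSc1ccc([N:4]=[N+:6]=[N-:8])cc1.CO[C:5]#[CH:2]>>CO[c:5]1[n:4](-c2ccc(SC)cc2)[n:6][n:8][cH:2]1`, the new bonds are N4-C5 and N8-C2, and the methoxy carbon sits directly on the aryl-bearing nitrogen. Two bonds form on each path. The two products hold the same atoms and differ in where the methoxy carbon stands relative to the aryl-bearing nitrogen.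

The forecaster reasoned that the methoxy group on C5 would feed electrons into the triple bond, and that the filled orbital of the alkyne would meet the empty orbital of the azide. It reasoned that C2 would be the nucleophilic end of the alkyne and that N8 would be the electrophilic end of the azide. The forecaster thought that the best pairing would put C2 on N8 and C5 on N4. That match was expected to outweigh what the methoxy group next to the aryl-bearing nitrogen would cost. The forecaster expected that the substituted carbon at substituted nitrogen path would have the lower barrier. It also guessed a size for the gap between the two barriers.

Energies are given in electronic energy at ωB97M-V/def2-TZVP//B3LYP-D3(BJ)/def2-SVP in the gas phase, unless something else is named, and a barrier is counted from the separated molecules. On the order of the two barriers, the blind forecast that the substituted carbon at substituted nitrogen path would have the lower barrier holds: the barrier in electronic energy above the separated molecules at ωB97M-V/def2-TZVP//B3LYP-D3(BJ)/def2-SVP in the gas phase on the substituted carbon at terminal nitrogen path, 22.1 kcal/mol, is higher than that on the substituted carbon at substituted nitrogen path, 18.3 kcal/mol. The blind forecast of 3.0 kcal/mol for the gap by which the substituted carbon at substituted nitrogen path would lie below the other, both barriers taken in electronic energy above the separated molecules at ωB97M-V/def2-TZVP//B3LYP-D3(BJ)/def2-SVP in the gas phase, came out 0.8 kcal/mol too small, which counts as a hit.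

Now the transition states themselves, starting from how far each new bond has come. Bond orders are Wiberg bond orders in the IAO basis and charges are IAO charges, at B3LYP-D3(BJ)/def2-SVP. N4-C2 has covered 21% of the way to its product bond order at the transition state of the substituted carbon at terminal nitrogen path, and N8-C5 has covered 20% of the way to its product bond order. N4-C2 and N8-C5 are about equally far along at the transition state of the substituted carbon at terminal nitrogen path. On the other path, N4-C5 has covered 21% of the way to its product bond order at the transition state of the substituted carbon at substituted nitrogen path, and N8-C2 has covered 21% of the way to its product bond order. At the transition state of the substituted carbon at substituted nitrogen path, N8-C2 and N4-C5 are about equally far along. As for position along the path, the transition state is early in both paths.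

Back to the energies, counted from the common zero. The substituted carbon at substituted nitrogen path is favoured over the substituted carbon at terminal nitrogen path, of the paths computed: the barrier in electronic energy above the separated molecules at ωB97M-V/def2-TZVP//B3LYP-D3(BJ)/def2-SVP in the gas phase of the substituted carbon at substituted nitrogen path lies 3.8 kcal/mol below that of the substituted carbon at terminal nitrogen path. A second pair of barriers is worth keeping beside these: the barrier in electronic energy above the separated molecules at B3LYP-D3(BJ)/def2-SVP in the gas phase on the substituted carbon at substituted nitrogen path, 12.7 kcal/mol, is lower than that on the substituted carbon at terminal nitrogen path, 15.5 kcal/mol. For the whole reaction, the reaction energy in electronic energy between the separate, relaxed molecules of the two sides at ωB97M-V/def2-TZVP//B3LYP-D3(BJ)/def2-SVP in the gas phase on the substituted carbon at terminal nitrogen path, -80.2 kcal/mol, is lower than that on the substituted carbon at substituted nitrogen path, -78.1 kcal/mol.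

Then the charges at the transition states, atom by atom. On the aryl-bearing nitrogen, the charge on N4 at the transition state of the substituted carbon at terminal nitrogen path, -0.16 e, and that at the transition state of the substituted carbon at substituted nitrogen path, -0.17 e, are about the same. For the two alkyne carbons, the calculation has C5 with a charge of 0.13 e at the transition state of the substituted carbon at terminal nitrogen path and C2 with a charge of -0.28 e. The other path has C5 with a charge of 0.17 e at the transition state of the substituted carbon at substituted nitrogen path and C2 with a charge of -0.33 e. On the terminal nitrogen, the charge on N8 at the transition state of the substituted carbon at terminal nitrogen path, -0.18 e, is more negative than that at the transition state of the substituted carbon at substituted nitrogen path, -0.13 e.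

Does the charge on N8 at the transition state go along with the barrier?

In this pair the lower barrier in electronic energy above the separated molecules at ωB97M-V/def2-TZVP//B3LYP-D3(BJ)/def2-SVP in the gas phase goes with the less negative charge on N8 at the transition state.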